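`c1coc(C2CC[C:9](=[O+:6][O-:8])CC2)c1`

The bonds to look for are C9-O8, absent on the left and present on the right, and C9-O6, double on the left and single on the right, in `c1coc(C2CC[C:9](=[O+:6][O-:8])CC2)c1>>c1coc(C2CC[C:9]3(CC2)[O:8][O:6]3)c1`. The step drawn here, read from left to right, is a closure of a carbonyl oxide to a dioxirane. The reactant is a cyclohexane ring in which C9 carries an exocyclic double bond to O6. O6 bears a formal positive charge and is singly bonded to O8, which bears a formal negative charge and ends the chain of three atoms. C9 has no hydrogen: its two remaining bonds go to methylene groups of the ring. Each way round the ring, two methylene groups lie between C9 and the carbon that carries a furan ring, attached through a furan carbon next to the furan oxygen. The terminal atom O8 closes onto C9: C9-O8 forms and C9-O6 drops to a single bond. The product holds a new three-membered ring of C9, O6 and O8, both formal charges are gone, and C9 now bears two oxygens and two ring carbons as the spiro centre shared by the two rings. Harmonic frequencies, geometries and energies all come from B3LYP-D3(BJ)/def2-SVP, gas phase; both barriers are heights above the reactant at its lowest located minimum; throughout this class one molecule passes through the saddle point. Zero-point energy is what a molecule's vibrations keep at absolute zero; a barrier takes in its change from starting point to saddle point. A barrier of 21.4 kcal/mol with zero-point energy stands beside this step's electronic barrier of 21.9 kcal/mol: the correction is -0.5 kcal/mol. The corrections of 32 counted steps of the class have a median of -0.9 kcal/mol; four fifths lie from -1.4 kcal/mol to -0.7 kcal/mol; the step told here lies over that range. To estimate a further step of this class, take 0.9 kcal/mol off its electronic barrier and expect to be within 0.5 kcal/mol, as for at least four in five counted steps. The rule's answer for this step is 21.0 kcal/mol, the calculated barrier 21.4 kcal/mol; they part by 0.4 kcal/mol: inside the margin; the margin is the greater distance from the median to an end of the range, so a step past the end nearer the median may still fall inside it.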